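How does this four-membered ring come apart into an alkene and carbon dioxide, and do its ring bonds go one after the other?

Start with the reactant, `C[C@@:7]1(c2ccc(Cl)cc2)[CH2:5][C:6](=O)[O:9]1`, and read the ring atom by atom. C7 carries a methyl group and a para-chlorophenyl group, and it is joined to C5, a methylene carbon, and to O9. C5 is joined in turn to C6, the carbonyl carbon, and C6 closes the ring through O9. That makes a ring of four atoms: C7, C5, C6 and O9. C6 also bears the carbonyl oxygen, outside the ring.

Now write down where those atoms have to end up. The products are `C=C(C)c1ccc(Cl)cc1` and `O=C=O`, and the whole change is `C[C@@:7]1(c2ccc(Cl)cc2)[CH2:5][C:6](=O)[O:9]1>>C[C:7](c1ccc(Cl)cc1)=[CH2:5].O=[C:6]=[O:9]`. Compare the two sides. C5-C6 breaks and C7-O9 breaks, so the ring opens at two edges that share no atom. The other two edges stay. C5-C7 rises to a double bond, which gives the alkene. O9-C6 rises to a double bond, which gives carbon dioxide, with the carbonyl oxygen as its second oxygen.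

That leaves three things open. Where along the path does the transition state lie? How high is the climb to it? And do C5-C6 and C7-O9 change together, or one after the other?

Let us walk from the reactant end to the product end, keeping those four ring atoms in view. Two conventions come with the numbers. What follows is electronic energy at B3LYP-D3(BJ)/def2-SVP in the gas phase wherever nothing else is named, with each barrier counted from the minimum at the reactant end of the path, and bond orders are Wiberg bond orders in the IAO basis and charges are IAO charges.

Look at the two ring bonds, C5-C6 and C7-O9, close to the reactant end: 1% into the stretch of the path in which the bonds change, the electronic energy at B3LYP-D3(BJ)/def2-SVP in the gas phase stands at 7.0 kcal/mol above the minimum at the reactant end of the path; C5-C6 is 1.51 Å long (bond order 0.95), C7-O9 is 1.63 Å long (0.79).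

The next place to look is the saddle point of the path. The transition state lies at 55% of the stretch of the path in which the bonds change, and judged by how far the bond changes have come, the transition state is central. Reaching it takes a barrier in electronic energy above the minimum at the reactant end of the path at B3LYP-D3(BJ)/def2-SVP in the gas phase that comes to 30.4 kcal/mol. Beside that figure stands a barrier in electronic energy above the minimum at the reactant end of the path at ωB97M-V/def2-TZVP//B3LYP-D3(BJ)/def2-SVP in the gas phase that comes to 37.3 kcal/mol.

Now go on toward the products and keep your eye on the same two ring bonds: 75% into the stretch of the path in which the bonds change, the electronic energy at B3LYP-D3(BJ)/def2-SVP in the gas phase stands at 21.3 kcal/mol above the minimum at the reactant end of the path; C5-C6 is 1.93 Å long (bond order 0.32), C7-O9 is 2.42 Å long (0.03).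

That brings us back to your question about the sequence. Along the path the bonds change in one stage. Within that stage, along the path C5-C6 lags behind C7-O9.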